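Question: in the step `[CH2:1](C(Nc1sccc1C(N)=O)=O)c1c(F)cccc1Cl.[O:5][N:2]1C(c2c(cccc2)C1=O)=O>>[CH:1](c1c(cccc1Cl)F)C(=O)Nc1c(C(=O)N)ccs1.C1(=O)[N:2]([OH:5])C(c2ccccc21)=O`, with the substrate and the phthalimide oxyl as reactants, how long are the reacting bonds at the transition state and how high is the barrier?

C1 carries H1, the amide carbonyl and a benzene ring with fluorine and chlorine on the two positions beside the point of attachment. O5 sits on N2, and N2 also carries the two carbonyl groups of the imide ring. H1-O5 forms and C1-H1 breaks. The reaction is a hydrogen atom transfer to the phthalimide N-oxyl radical.

The forecaster saw the drawings, the changing bonds, the method and what was asked, but no number. The forecaster reasoned that the new oxygen-hydrogen bond would be relatively weak for its type and that two neighbours would weaken C1-H1. The forecaster thought that the ortho halogens would resist coplanarity between ring and radical centre and that delocalisation would be only partly available. It reasoned that the halogens and the carbonyl would draw electron density from C1 and that this would disfavour the polar character an electrophilic oxyl should prefer. The forecaster argued that part of the binding between the partners would be given up at the transition state, which should raise the barrier. It expected that transition state to be close to central, with C1-H1 stretched. The forecaster expected H1-O5 to be somewhat shorter than C1-H1 because a carbon-hydrogen bond should be naturally longer than an oxygen-hydrogen bond.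

The optimised geometry has lengths of 1.16 Å for H1-O5 and 1.39 Å for C1-H1 at the saddle, beside C1-H1 of length 1.09 Å in the path's first minimum and H1-O5 measuring 0.97 Å in the path's last minimum. The blind guess of 1.22 Å for H1-O5 at the saddle point was 0.06 Å too long. For the breaking bond, the forecast of 1.29 Å for C1-H1 proved 0.10 Å too short. The imide side of the reaction shows N2-O5 at 1.25 Å at the reactant end, N2-O5 measuring 1.32 Å in the transition structure and N2-O5 measuring 1.37 Å at the product end.

Now the height of the barrier. The zero is the complex of both partners, in gas-phase electronic energy. The neural network potential OrbMol v2 yielded both geometries and energies. The potential approximates ωB97M-V with def2-TZVPD. A small network trained on related steps at the potential's target DFT level corrected the electronic energies. The answer to the second part of the question is a 27.1 kcal/mol barrier. The blind guess of 13.0 kcal/mol for the barrier turned out 14.1 kcal/mol too low. For the step as drawn, the calculation also reports a 13.7 kcal/mol reaction energy, between the path's two minima, where the products remain together as one complex. The barrier starts from one arrangement and conformer of the partners, and a lower one may exist. The electronic energies include no zero-point energy, while a hydrogen moves in this step.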